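The case begins with two drawn structures. In `CO[B:6](OC)[CH2:8]/[CH:1]=[CH:3]/Cl` boron B6 carries two methoxy groups and the methylene carbon C8. C8 is joined to C1, and C1 is doubly bonded to C3, the carbon that bears the chlorine. The partner is `C[CH:7]=[O:5]`, in which the carbonyl carbon C7 holds a methyl group and a hydrogen and is doubly bonded to O5. The product, `CO[B:6](OC)[O:5][C@H:7](C)[C@@H:3](Cl)[CH:1]=[CH2:8]`, has O5 on boron, a chain running from C7 to C3, and a terminal alkene at the far end.

Comparing the two sides gives the list of bond changes. C3-C7 forms and B6-O5 forms, while C8-B6 breaks. Within the three-carbon unit, C1-C8 rises to a double bond and C3-C1 drops to a single bond. In the carbonyl partner, O5-C7 drops to a single bond. The six atoms involved, B6, O5, C7, C3, C1 and C8, make up a ring of six atoms at the transition state, and the optimised structure has it as a chair. Both C7 and C3 are stereocentres in the product, each with its own substituent: methyl on C7, chlorine on C3.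

The drawings leave several things open. Where along the path does the transition state lie? How high is it? Does boron take up O5 and release C8 in one motion, or does one event precede the other? These questions need a common convention, and two statements supply it: the level is B3LYP-D3(BJ)/def2-SVP in the gas phase and the energies are given in electronic energy, unless something else is named; a barrier is counted from the complex of the two partners; bond orders are Wiberg bond orders in the IAO basis.

The path is followed from the reactant end, and the place to look at the outset is the boron atom, which has the incoming oxygen on one side and its methylene carbon on the other. The calculation finds that at 26% of the stretch of the path in which the bonds change the electronic energy at B3LYP-D3(BJ)/def2-SVP in the gas phase is 6.6 kcal/mol above the complex of the two partners, with C3-C7 at 2.70 Å (bond order 0.06), B6-O5 at 1.84 Å (0.38), C8-B6 at 1.64 Å (0.85).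

The next thing to inspect is the contact between the two carbon ends, C3 and C7, alongside the same two bonds at boron, at the top of the profile. There, at 54% of that stretch the energy is 10.2 kcal/mol, with C3-C7 at 2.23 Å (bond order 0.32), B6-O5 at 1.55 Å (0.69), C8-B6 at 1.76 Å (0.64). As for the position of the saddle point, the transition state comes at 54% of the stretch of the path in which the bonds change.

The height of this point is the path's own barrier. The geometry level yields a barrier of 10.2 kcal/mol in electronic energy above the complex of the two partners at B3LYP-D3(BJ)/def2-SVP in the gas phase. A single-point evaluation on the same geometries returns a barrier of 13.5 kcal/mol in electronic energy above the complex of the two partners at ωB97M-V/def2-TZVP//B3LYP-D3(BJ)/def2-SVP in the gas phase.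

What remains is the question of sequence at boron, the atom that exchanges one substituent for another in this step. This is the pair of events for which an order is established: along the path B6-O5 changes before C8-B6.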